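How does this sulfine add to the alkyne, and where on the path does the transition state lie?

Let us start at the reactant end of the path, with the two molecules as drawn: `CC(C)/[CH:2]=[S+:9]/[O-:5].CC(=O)OCC[C:1]#[CH:7]>>CC(=O)OCC[C:1]1=[CH:7][O:5][S:9][C@@H:2]1C(C)C`. As drawn, from left to right, this step is a 1,3-dipolar cycloaddition of a sulfine (a thiocarbonyl oxide) to an alkyne.

Take the sulfine, `CC(C)/[CH:2]=[S+:9]/[O-:5]`. C2 is double-bonded to S9, and S9 is bonded to O5, which gives a chain of three atoms with C2 and O5 at its outer ends. S9 carries a formal positive charge and O5 a formal negative charge. C2 also bears a hydrogen and an isopropyl group.

Now take the alkyne, `CC(=O)OCC[C:1]#[CH:7]`. C1 and C7 share the triple bond. C7 bears a hydrogen, and C1 bears a chain of two methylene groups that leads to the ester group.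

Compare these with the product, `CC(=O)OCC[C:1]1=[CH:7][O:5][S:9][C@@H:2]1C(C)C`. C2 is now bonded to C1, and O5 is bonded to C7. That closes a ring of five atoms, with oxygen and sulfur as neighbours in it. Two bonds form: C2-C1 and O5-C7. C2-S9 drops to a single bond, and C1-C7 is drawn as a double bond in the product. The isopropyl group stays on C2, and the ester chain stays on C1.

Two conventions are needed for everything along the path. What follows is electronic energy at B3LYP-D3(BJ)/def2-SVP in the gas phase wherever nothing else is named, with each barrier counted from the complex of the two partners. By bond order is meant the Wiberg bond order in the IAO basis.

With those in hand, we can take the open questions one at a time. Where does the transition state lie? The transition state lies at 41% of the stretch of the path in which the bonds change. Judged by how far the bond changes have come, the transition state is early.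

How high is this transition state? The calculation gives a 21.8 kcal/mol barrier in electronic energy above the complex of the two partners at B3LYP-D3(BJ)/def2-SVP in the gas phase. Beside that stands a 28.3 kcal/mol barrier in electronic energy above the complex of the two partners at ωB97M-V/def2-TZVP//B3LYP-D3(BJ)/def2-SVP in the gas phase.

How do the two new bonds compare at the transition state? C2-C1 and O5-C7 are about equally far along at the transition state.

Now look at the atoms of those two bonds, C2 with C1 and O5 with C7: at 49% of the stretch of the path in which the bonds change the electronic energy at B3LYP-D3(BJ)/def2-SVP in the gas phase is 20.5 kcal/mol above the complex of the two partners, with C2-C1 at 2.18 Å (bond order 0.45), O5-C7 at 2.01 Å (0.44).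

Do the two bonds change together along the path, or one after the other? Along the path C2-C1 and O5-C7 change together. C2-C1 is half changed at 52% of the stretch of the path in which the bonds change, and O5-C7 is half changed at 55% of that stretch. The path runs in one stage.

Keep your eye on C2-C1 and O5-C7 once more: at 98% of the stretch of the path in which the bonds change the electronic energy at B3LYP-D3(BJ)/def2-SVP in the gas phase is 33.8 kcal/mol below the complex of the two partners, with C2-C1 at 1.66 Å (bond order 0.94), O5-C7 at 1.43 Å (1.01). At 98% of that stretch the path is not yet at its end: the energy there lies 22.0 kcal/mol above the minimum at the product end of the path. The step has a reaction energy of -55.8 kcal/mol in electronic energy between the minima at the two ends of the path at B3LYP-D3(BJ)/def2-SVP in the gas phase. A basis as small as def2-SVP describes oxidised sulfur poorly. B3LYP-D3(BJ)/def2-SVP puts this step's reaction energy too low: on the same geometries ωB97M-V/def2-TZVP gives -46.7 kcal/mol.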